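A: Start at the reactant end, where the chain of three nitrogens hangs open on the ring: `COC(=O)c1ccc(-c2cc[n:6][c:2]([N:7]=[N+:9]=[N-:8])c2)cc1>>COC(=O)c1ccc(-c2cc[n:6]3[c:2](c2)[n:7][n:9][n:8]3)cc1`.

B: Walk me through the left-hand side. What is joined to what?

A: N6 is the ring nitrogen, and C2 is its ring neighbour. C2 carries the azide chain: N7 sits on C2, N9 stands in the middle, and N8 is the terminal atom. As drawn, N9 bears a formal plus charge and N8 a formal minus charge. N6 carries no substituent.

B: And the rest of the molecule?

A: The reactant has two six-membered rings joined by a single bond, and the outer one bears the ester group. None of the labelled atoms lies in that outer ring or in the ester group.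

B: What does the right-hand side change? Which chain atom ends up on N6?

A: N8, the terminal one: N6-N8 forms. One bond forms and none breaks. N7 stays on C2, and N9 stays between N7 and N8. The new ring runs N6, C2, N7, N9, N8 and back to N6. The product is drawn with no formal charges. It has a five-membered ring fused to a six-membered one, plus the ring with the ester group.

B: Does anything change besides that new bond?

A: The charges are IAO charges and the bond orders are of Wiberg's kind, in the IAO basis. In the calculation the bond order of C2-N7 goes up and that of N9-N8 goes down. The step drawn here, read from left to right, is an azide-tetrazole ring closure.

B: Which bond do we watch along the path?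

A: N6-N8. Energies are given in electronic energy at B3LYP-D3(BJ)/def2-SVP in the gas phase, unless something else is named, and a barrier is counted from the minimum at the reactant end of the path. Look at N6 and N8 on the climb: at 24% of the stretch of the path in which the bonds change the electronic energy at B3LYP-D3(BJ)/def2-SVP in the gas phase is 18.6 kcal/mol above the minimum at the reactant end of the path, with N6-N8 at 2.23 Å (bond order 0.21).

B: Where does the transition state lie?

A: The transition state comes at 48% of the stretch of the path in which the bonds change. Judged by how far the bond changes have come, the transition state is early.

B: In how many stages does the path run?

A: The path runs in one stage.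

B: How high is the transition state?

A: The climb comes out as a barrier of 20.7 kcal/mol in electronic energy above the minimum at the reactant end of the path at B3LYP-D3(BJ)/def2-SVP in the gas phase. Beside it stands a barrier of 20.1 kcal/mol in electronic energy above the minimum at the reactant end of the path at ωB97M-V/def2-TZVP//B3LYP-D3(BJ)/def2-SVP in the gas phase.

B: And N6-N8 where that stretch runs out?

A: At 100% of the stretch of the path in which the bonds change the electronic energy at B3LYP-D3(BJ)/def2-SVP in the gas phase is 5.2 kcal/mol above the minimum at the reactant end of the path, with N6-N8 at 1.42 Å (bond order 1.12). The point at 100% of that stretch is not the path's end: its energy stands 3.7 kcal/mol above the minimum at the product end of the path. The calculation has a reaction energy in electronic energy between the minima at the two ends of the path at B3LYP-D3(BJ)/def2-SVP in the gas phase that comes to 1.5 kcal/mol. B3LYP-D3(BJ)/def2-SVP puts this step's reaction energy too high: on the same geometries ωB97M-V/def2-TZVP gives -4.1 kcal/mol. In electronic energy the step is therefore downhill, not uphill.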